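Looking at what sits on the reacting atoms starts with the drawing: `Clc1cccc(-c2cc[n:9]cc2)c1.C[C:8](=[O:3])[O:5][OH:4]>>Clc1cccc(-c2cc[n+:9]([O-:4])cc2)c1.C[C:8]([OH:3])=[O:5]`. As drawn, from left to right, this step is an oxidation of a pyridine at nitrogen to its N-oxide by a peracid. N9 has two ring carbons on it and nothing else, and each of those carbons carries one hydrogen. The ring carbon para to N9 holds the aryl group of `Clc1cccc(-c2cc[n:9]cc2)c1`, a benzene ring with chlorine meta to the link between the rings. In the peracid `C[C:8](=[O:3])[O:5][OH:4]`, C8 carries a methyl group, a double bond to O3 and a single bond to O5. O5 is joined to O4, and O4 carries H4, which gives the peroxide link an acetyl group at one end and a hydrogen at the other. N9 and O4 are the atoms that meet, and the new N9-O4 bond forms. The O4-O5 bond and the O4-H4 bond both break. H4 ends up on O3 in a new H4-O3 bond. C8-O3 drops to a single bond and O5-C8 rises to a double bond. In `[O-:4][n+:9]1ccc(-c2cccc(Cl)c2)cc1`, N9 now bears O4 and a formal plus charge, and O4 bears a formal minus charge; `C[C:8](=[O:5])[OH:3]` is acetic acid, with O3 as its hydroxyl oxygen and O5 as its carbonyl oxygen. Geometries from B3LYP-D3(BJ)/def2-SVP; on them electronic energies in the gas phase, barriers from the separated molecules. This step's barrier is 26.6 kcal/mol at M06-2X/def2-TZVP and 22.9 kcal/mol at ωB97M-V/def2-TZVP: it moves by -3.7 kcal/mol. In its class 58 steps are computed alike, median move -3.8 kcal/mol; eight of ten of those steps lie between -4.0 kcal/mol and -3.6 kcal/mol: this step lies inside that span. A next step of this class computed alike: its barrier at M06-2X/def2-TZVP plus the class's median, give or take 0.2 kcal/mol, is what to expect at ωB97M-V/def2-TZVP: it held in eight of ten or more of these steps. This step's own barriers, 26.6 kcal/mol at M06-2X/def2-TZVP and 22.9 kcal/mol at ωB97M-V/def2-TZVP, differ by 3.7 kcal/mol; once the median is added the distance is 0.1 kcal/mol (the sum: 22.8 kcal/mol): within the allowance. This step is itself among the 58 steps counted.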